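How far along its path does the saddle point of this step lie, and where does that stand among steps of its kind?

Let us begin with the bonds that have to be made and broken, and for that we need the reaction in front of us, with its reacting atoms labelled: `[CH:5]#[N+:8][S-:1].COC(=O)[C:9]#[C:6]C(C)(C)C>>COC(=O)[c:9]1[cH:5][n:8][s:1][c:6]1C(C)(C)C`. As drawn, from left to right, this step is a 1,3-dipolar cycloaddition of a nitrile sulfide to an alkyne.

Now take the bonds one at a time. Two bonds form: C5-C9 and S1-C6. C5-C9 joins the carbon of the nitrile sulfide to the alkyne carbon C9, and S1-C6 joins the sulfur of the same molecule to the other alkyne carbon, C6. Nothing has to break outright: every pair of atoms linked in a reactant stays linked in the product. Two further bonds change their order. C5-N8 is drawn as a triple bond in `C#[N+][S-]` and stands as a ring bond in the product. C9-C6 is drawn as a triple bond in `COC(=O)C#CC(C)(C)C` and stands as a ring bond there too.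

Look next at what each partner carries. The nitrile sulfide `[CH:5]#[N+:8][S-:1]` is a chain of three heavy atoms: C5, N8 and S1. C5 carries one hydrogen. N8 stands in the middle with a formal positive charge, and S1 stands at the other end with a formal negative charge and carries no further group.

The alkyne `COC(=O)[C:9]#[C:6]C(C)(C)C` has a different substituent on each of its two carbons. C9 bears the methyl ester group, attached through its carbonyl carbon. C6 bears the tert-butyl group, attached through a quaternary carbon that holds three methyl groups. So the two ends of the triple bond are unlike as drawn, and the drawn reaction pairs the atoms in one particular way: C5 with the ester-bearing C9, and S1 with the tert-butyl-bearing C6.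

The product `COC(=O)[c:9]1[cH:5][n:8][s:1][c:6]1C(C)(C)C` holds a five-membered ring of one sulfur, one nitrogen and three carbons. Walking round it from S1 we pass N8, C5, C9 and C6, and C6 closes back onto S1. The hydrogen stays on C5, the ester group stays on C9 and the tert-butyl group stays on C6, so the two groups end up on neighbouring ring atoms. N8 and S1 remain neighbours, as they are in the nitrile sulfide, and C5 remains the other neighbour of N8.

Counted from the complex of the two partners, the energies are electronic, at B3LYP-D3(BJ)/def2-SVP in the gas phase; how far a bond has come is measured by the share made of its change in Wiberg bond order from end to end of the path. The step has a barrier of 14.3 kcal/mol and a reaction energy of -76.7 kcal/mol. The saddle point in numbers: C5-C9 2.29 Å (bond order 0.21) and S1-C6 3.02 Å (bond order 0.17). There the two forming bonds have come 15% of their way on the mean; in its class, 205 steps computed alike, the median is 18% and eight of ten lie between 16% and 20%: this step lies at the lower edge of that span, within a point of its end. Cut in two at their median reaction energy, -75.4 kcal/mol, these steps part so: the more downhill half has its saddle points at a median of 17%, the other half at 19%: in this class the bonds have come less far at the saddle points of the more downhill steps; this step is of the more downhill half. Over 87 classes computed alike the classes' saddle points lie at a median of 27% in the most downhill third of the classes, by their median reaction energies (-107.9 kcal/mol to -31.5 kcal/mol), of 39% in the middle third and of 51% in the third at the uphill end (-9.5 kcal/mol to +39.7 kcal/mol); this step's class, at -75.4 kcal/mol, stands in the first third; for related steps textbooks know this direction, the more downhill the earlier the saddle point, as the Hammond postulate. Within 2 points of the median of this step's class: there lie eight of ten or more of its steps, and so much a next step of the class has to allow for; less far the more downhill that next step is.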